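`O=[C:4]1[CH:9]=CC[NH:2]1`

Let us start where the forecaster starts, with nothing but the two drawings on the board. The forecaster reasoned that the four atoms changing their bonding would close up into a tight four-centre array. It thought of the step as a hydrogen shift coupled to the cutting of a sigma bond, and it expected such a shift to be electronically unfavourable. The forecaster argued that the carbonyl oxygen would stabilise the cumulated unit as it develops. It reasoned that the ring double bond would let C9 carry some radical or anionic character, mistakenly placing that carbon next to the double bond, when it is part of that bond and gets no allylic stabilisation. The forecaster thought that donation from the amide nitrogen would make the departing hydrogen somewhat acidic. None of these helpers, in the forecaster's view, would remove the penalty of a four-centre migration, so it expected a very high barrier. It reasoned that ring opening and the stability of the cumulene would temper that barrier slightly. For the geometry, the forecaster pictured the hydrogen roughly midway between its two partners, and it expected the hydrogen to stay slightly nearer its origin. On the position of the saddle point it weighed the cost of ring opening, and its guess was a central transition state.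

Now we draw it ourselves. The reactant is `O=[C:4]1[CH:9]=CC[NH:2]1`, a ring of five atoms in which N2 carries H2 and is bonded to the carbonyl carbon C4, while C4 is bonded on its other side to the alkene carbon C9. The product is the open chain `O=[C:4]=[N:2]CC=[CH2:9]`. Reading one drawing against the other, N2-H2 breaks, C9-H2 forms, C4-C9 breaks, and C4-N2 rises to a double bond. The reacting atoms H2, N2, C4 and C9 form a ring of four atoms at the transition state.

We begin with the hydrogen, and with the carbon that receives it. The optimised saddle point has C9-H2 measuring 1.39 Å at the transition state, against C9-H2 measuring 1.09 Å at the product end of the path. The blind forecast of 1.42 Å for C9-H2 at the transition state came out 0.03 Å too long, which counts as a hit.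

Then we turn to the nitrogen side of the same hydrogen. The bond starts with N2-H2 measuring 1.01 Å at the reactant end of the path, and the calculation finds N2-H2 measuring 1.59 Å at the transition state. On this distance, the forecast of 1.28 Å for N2-H2 came out 0.31 Å too short.

The ring bond is next. We have C4-C9 measuring 1.50 Å at the reactant end of the path and C4-C9 measuring 1.64 Å at the transition state.

How far has each bond come? A word on terms before we answer: by bond order is meant the Wiberg bond order in the IAO basis, by charge the IAO charge, at B3LYP-D3(BJ)/def2-SVP. In those terms, N2-H2 stands at 72% of its change in bond order at the transition state, and C9-H2 stands at 39% of its change in bond order. For the ring bond, C4-C9 stands at 27% of its change in bond order. Between the two breaking bonds, the bond order of C4-C9 at the transition state, 0.73, is larger than that of N2-H2, 0.25. The surviving link to nitrogen shows a C4-N2 bond order of 1.21 at the transition state. As for the sequence, along the path N2-H2 changes before C4-C9, and the path has a single stage. Over the whole set, the three forming and breaking bonds have made 46% of their change in bond order on average at the transition state, with a synchronicity of 0.72 at the transition state. Where the saddle point sits on the path is then settled: the blind forecast that the transition state would be central holds: this is a central transition state.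

That leaves the height of the climb. The convention comes once: what follows is electronic energy at ωB97M-V/def2-TZVP on geometries from B3LYP-D3(BJ)/def2-SVP in the gas phase wherever nothing else is named, with each barrier counted from the minimum at the reactant end of the path. Between the two ends we get a 16.7 kcal/mol reaction energy in electronic energy between the minima at the two ends of the path at ωB97M-V/def2-TZVP//B3LYP-D3(BJ)/def2-SVP in the gas phase. Across the three functionals, the barrier in electronic energy above the minimum at the reactant end of the path in the gas phase, always with the saddle point and the minima on both sides as optimised at B3LYP-D3(BJ)/def2-SVP, comes to 92.3 kcal/mol at B3LYP-D3(BJ)/def2-SVP, 91.5 kcal/mol at M06-2X/def2-TZVP and 91.1 kcal/mol at ωB97M-V/def2-TZVP. Concerning that height, the blind forecast of 63.0 kcal/mol for the barrier in electronic energy above the minimum at the reactant end of the path at ωB97M-V/def2-TZVP//B3LYP-D3(BJ)/def2-SVP in the gas phase came out 28.1 kcal/mol too low.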